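I start at the reactant end, with both molecules still whole. One partner is `C1CC1[N+:9](=[CH2:6])[O-:5]`. Its nitrogen N9 carries a cyclopropyl group, a formal positive charge, a double bond to the methylene carbon C6 and a single bond to the negatively charged oxygen O5. The other partner is `O=C1OC[CH:1]=[CH:2]1`, a ring of five atoms as drawn, a lactone. In it the ring double bond joins C1 and C2. C2 sits next to the carbonyl carbon. C1 sits next to the ring methylene group that leads on to the ring oxygen.

Now the product, `O=C1OC[C@@H:1]2[O:5][N:9](C3CC3)[CH2:6][C@H:2]12`. I read off what has to happen. C6-C2 forms. O5-C1 forms. C6-N9 drops to a single bond. C2-C1 drops to a single bond. N9 and O5 stay bonded, drawn single on both sides. So a new ring closes through C1, O5, N9, C6 and C2, and it shares two of its atoms with the lactone. The reacting atoms make a ring of five atoms at the transition state, and the arrangement is exo.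

What is open? Where on the path does the transition state lie? How long are the two new bonds around it? Do the carbon-carbon bond and the carbon-oxygen bond change together or one after the other? How high is the barrier?

I fix my conventions, then I walk. For the bonds, the charges are IAO charges and the bond orders are of Wiberg's kind, in the IAO basis. For the energies, unless something else is named, an energy here is an electronic energy at B3LYP-D3(BJ)/def2-SVP in the gas phase, and a barrier is counted from the complex of the two partners.

I go to the middle of the path and look at the two gaps that must close, one at each end of the three-atom unit C6, N9, O5. In the calculation, 51% into the stretch of the path in which the bonds change, the electronic energy at B3LYP-D3(BJ)/def2-SVP in the gas phase stands at 13.8 kcal/mol above the complex of the two partners; C6-C2 is 2.26 Å long (bond order 0.30), O5-C1 is 2.05 Å long (0.35).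

That gives me both contacts at one place. Next I want the top itself. On the computed path, the transition state comes at 57% of the stretch of the path in which the bonds change.

Now I step past the top. The things to look at are the same: the length and the bond order of each new bond, and the energy beside them. There, 74% into the stretch of the path in which the bonds change, the electronic energy at B3LYP-D3(BJ)/def2-SVP in the gas phase stands at 9.5 kcal/mol above the complex of the two partners; C6-C2 is 1.95 Å long (bond order 0.64), O5-C1 is 1.80 Å long (0.65).

I have both bonds on either side of the top. The question of their order is still open, and I let the whole path speak on it. By the computed bond orders, along the path O5-C1 and C6-C2 change together.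

One question is left, the height. The top of this path corresponds to a 14.2 kcal/mol barrier in electronic energy above the complex of the two partners at B3LYP-D3(BJ)/def2-SVP in the gas phase. On the same geometries, the second method yields a 16.2 kcal/mol barrier in electronic energy above the complex of the two partners at ωB97M-V/def2-TZVP//B3LYP-D3(BJ)/def2-SVP in the gas phase.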